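`C[Si](C)(C)C[C:1]1=[CH:6][C@@H:8](C)[C:3](=[O:9])[CH2:7]1`

In the reactant a five-membered ring holds the carbonyl carbon C3, double-bonded to O9 and flanked by C7 and C8. C7 is a bare methylene carbon. C8 carries a methyl group and is joined on its other side to C6. C6 is double-bonded to C1, and C1 bears the trimethylsilylmethyl group and closes the ring through C7. The step under discussion is drawn as `C[Si](C)(C)C[C:1]1=[CH:6][C@@H:8](C)[C:3](=[O:9])[CH2:7]1>>C[Si](C)(C)C[C:1](/[CH:6]=[CH:8]/C)=[CH2:7].[C-:3]#[O+:9]`.

The step drawn here, read from left to right, is a cheletropic loss of carbon monoxide from a cyclic ketone to a diene.

Read from the drawing, C8-C3 and C7-C3 both break, and C3 leaves with O9. C1-C7 and C8-C6 each rise to a double bond, while C6-C1 drops to a single bond.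

The forecaster reasoned that the step should be costly. Two carbon-carbon single bonds would have to stretch before the diene conjugation and the triple bond of carbon monoxide could pay back, and the gain in conjugation was expected to be small. The forecaster argued that the methyl group on C8 would tolerate partial radical and cationic character at a carbon losing its bond to the carbonyl, whereas the bare methylene at C7 would offer less. C8-C3 should therefore change before C7-C3. Both bonds should still break in one passage over a single barrier, with no intermediate. The transition state should lie near the middle of the path, since both bonds would have to be stretched there.

The energies and bond orders that bear on these matters come from the calculation. Barriers are counted from the minimum at the reactant end of the path; unless something else is named they are given in electronic energy, in the gas phase, at B3LYP-D3(BJ)/def2-SVP. The bond orders are of Wiberg's kind, in the IAO basis and the charges are IAO charges.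

The two bonds to watch run from C3 to its ring neighbours, C8-C3 and C7-C3. 2% into the stretch of the path in which the bonds change, the electronic energy at B3LYP-D3(BJ)/def2-SVP in the gas phase stands at 17.5 kcal/mol above the minimum at the reactant end of the path; C8-C3 is 1.64 Å long (bond order 0.88), C7-C3 is 1.57 Å long (0.92).

Where does the transition state lie? The transition state comes at 51% of the stretch of the path in which the bonds change. The blind forecast that the transition state would be central holds: judged by how far the bond changes have come, the transition state is central.

How high is the climb? The calculation gives a barrier of 50.6 kcal/mol in electronic energy above the minimum at the reactant end of the path at B3LYP-D3(BJ)/def2-SVP in the gas phase. Beside it stands a barrier of 54.5 kcal/mol in electronic energy above the minimum at the reactant end of the path at ωB97M-V/def2-TZVP//B3LYP-D3(BJ)/def2-SVP in the gas phase. The blind forecast of 47.0 kcal/mol for the barrier in electronic energy above the minimum at the reactant end of the path at B3LYP-D3(BJ)/def2-SVP in the gas phase came out 3.6 kcal/mol too low.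

How do C8-C3 and C7-C3 compare along the path? C8-C3 is half changed at 45% of the stretch of the path in which the bonds change, and C7-C3 is half changed at 47% of that stretch. At the transition state, C8-C3 and C7-C3 are about equally far along. As to the sequence of the two bonds, the blind forecast that C8-C3 would change before C7-C3 along the path stays open: the calculation does not settle it. Regarding the profile as a whole, the forecast that the path would run in one stage holds: the path has a single stage.

C8-C3 and C7-C3 can be followed onward from the saddle point. 74% into the stretch of the path in which the bonds change, the electronic energy at B3LYP-D3(BJ)/def2-SVP in the gas phase stands at 44.0 kcal/mol above the minimum at the reactant end of the path; C8-C3 is 2.38 Å long (bond order 0.15), C7-C3 is 2.37 Å long (0.17).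

At 74% of that stretch the path is not yet at its end: the energy there lies 16.5 kcal/mol above the minimum at the product end of the path. The step carries a reaction energy in electronic energy between the minima at the two ends of the path at B3LYP-D3(BJ)/def2-SVP in the gas phase that comes to 27.5 kcal/mol.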